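For `C1CC1/[CH:5]=[S+:4]/[O-:9].C[C:7]#[C:8]c1ccoc1>>C[C:7]1=[C:8](c2ccoc2)[C@@H:5](C2CC2)[S:4][O:9]1`, which bonds have to change, and how high is the barrier?

Start with the bonds, by their labels. Two new bonds have to be made: C5-C8 and O9-C7. No bond breaks outright. C5-S4 drops to a single bond, and C8-C7 drops to a double bond.

Now look at what carries those atoms. One partner, `[O-:9]/[S+:4]=[CH:5]/C1CC1`, has a carbon, C5, doubly bonded to the sulfur S4, and S4 is joined to the oxygen O9. As drawn, S4 bears a formal plus charge and O9 a formal minus charge. C5 also holds one hydrogen and a cyclopropyl ring. This gives a chain of three atoms, and its two ends, C5 and O9, are the atoms that take up the new bonds.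

The other partner, `C[C:7]#[C:8]c1ccoc1`, is an alkyne. Its triple bond joins C7, which carries a methyl group, to C8, which carries a furan ring.

The two ends of the chain can meet the two alkyne carbons in two ways, and the drawn product, `C[C:7]1=[C:8](c2ccoc2)[C@@H:5](C2CC2)[S:4][O:9]1`, tells us which one applies here: C5 attaches to the furan-bearing C8, and O9 attaches to the methyl-bearing C7. At the saddle point, C5, S4, O9, C7 and C8 form a ring of five atoms.

Walk around the drawn product. C7 holds the methyl group, is bonded to O9 and has its double bond to C8. C8 holds the furan ring and is bonded to C5. C5 holds the hydrogen and the cyclopropyl ring and is bonded to S4, and S4 is bonded to O9. Neither S4 nor O9 bears a formal charge in this drawing, and C5 is now a stereocentre with four different substituents.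

So how high is the barrier to closing that ring?

Energies are electronic, at B3LYP-D3(BJ)/def2-SVP; the barrier is counted from the complex of the two partners; each number in a solvent rests on single points at the gas-phase geometries and is set against the gas phase; 0.5 kcal/mol or less counts as about the same. For this closure the calculation finds a barrier of 20.3 kcal/mol in the gas phase. The conductor-like model raises the barrier by 1.3 kcal/mol in acetonitrile and raises it by 0.7 kcal/mol in toluene. SMD raises the barrier by 1.1 kcal/mol in acetonitrile and raises it by 0.6 kcal/mol in toluene. For each solvent the two continuum models, the conductor-like one and SMD, give barriers within 0.5 kcal/mol of each other. Charges are IAO charges. The labelled atoms are C5, S4 and O9 of the sulfur partner and C7 and C8 of the alkyne; at them C5-C8 and O9-C7 form, C5-S4 drops to a single bond and C8-C7 drops to a double bond. The labelled atoms bear 0.31 e less charge, whatever its sign, at the transition state than at the reactant end of the path. Of every 100 steps computed alike whose labelled atoms bear over 0.10 e less charge, signs aside, at the transition state, acetonitrile in the conductor-like model lowers the barrier in 30, leaves it about the same in 35 and raises it in 35: this step is one of the 35 with the higher barrier; in SMD acetonitrile raises this step's barrier. The def2-SVP basis is too small for the bonds of oxidised sulfur. B3LYP-D3(BJ)/def2-SVP puts this step's gas-phase barrier too low: on the same geometries ωB97M-V/def2-TZVP gives 27.4 kcal/mol.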